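`F[C:7]F.F[C:8]1=[CH:2]CCCC1>>F[C:7]1(F)[C@:8]2(F)CCCC[C@H:2]12`

`F[C:7]F.COC[C:8]1=[CH:2]CCCC1>>COC[C@:8]12CCCC[C@H:2]1[C:7]2(F)F`

One class holds both reactions shown: taken from left to right as drawn, either one is an addition of a singlet carbene to an alkene (cyclopropanation).

The one change between the two structures is the group on C8: a fluorine atom in the fluoro member, a methoxymethyl group in the methoxymethyl member. The left-hand side of each reaction holds two molecules. One of them is common to both reactions: a carbene whose carbon, C7, bears two fluorine atoms. The other is a substituted cyclohexene, with its double bond between C8 and C2. The right-hand side of each reaction holds a single bicyclic molecule, in which a three-membered ring shares one edge with a six-membered ring. The new ring consists of C7, C8 and C2, and the shared edge is C8-C2. Two bonds form in each reaction, C7-C8 and C7-C2. C8-C2 drops to a single bond, and no bond between two atoms is lost. On both sides the varied group stands directly on C8, an atom whose bonds change. In the fluoro member, C8 is bonded to the fluorine atom itself. In the methoxymethyl member, C8 is bonded to the methylene carbon of the group, and the ether oxygen stands next to that carbon.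

The reaction energies compared are electronic ones, from the single level B3LYP-D3(BJ)/def2-SVP; two reaction energies within 1.0 kcal/mol of each other are too close to call; otherwise the more negative one is named as the lower; both reaction energies are defined alike: the difference between the separate, relaxed molecules of the two sides, with the left-hand side subtracted; the four numbers rest on the structures optimised in the gas phase.

In the gas phase the reaction energy of the fluoro member is -48.1 kcal/mol and that of the methoxymethyl member -54.6 kcal/mol; the difference comes to 6.5 kcal/mol, and the lower value belongs to the methoxymethyl member.

For the reaction energy in a conductor-like polarizable continuum model of acetonitrile the calculation returns -48.0 kcal/mol for the fluoro member and -54.3 kcal/mol for the methoxymethyl member: the methoxymethyl member is lower in reaction energy by 6.3 kcal/mol.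

On paper, the methoxymethyl member's reaction forwards and the fluoro member's backwards add up to an exchange, whose energy is the methoxymethyl member's reaction energy less the fluoro member's.

From the gas phase to the conductor-like model of acetonitrile, +0.1 kcal/mol is the shift of the fluoro member's reaction energy and +0.3 kcal/mol that of the methoxymethyl member's; the difference reads -6.5 kcal/mol in the gas phase and -6.3 kcal/mol in the conductor-like model of acetonitrile and so changes by 0.2 kcal/mol.

The count for this class covers 108 pairs built from 79 reactions: one reaction energy shifts by 0.4 kcal/mol and a pair's difference by 0.2 kcal/mol (median sizes); in eight pairs out of ten the difference changes by 0.5 kcal/mol at most; for the 67 pairs that can be ranked in the gas phase, the ranking in the conductor-like model of acetonitrile is the same in 66, reversed in none and too close to call in 1; this pair is one of the pairs counted for the class.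

Looking ahead to the next pair of this class, carry the difference in the gas phase over unchanged; eight times out of ten the difference in the conductor-like model of acetonitrile lies within 0.5 kcal/mol of that; the lower member stays the lower in 66 of 67 pairs that can be ranked; for a single reaction energy the median shift is 0.4 kcal/mol: at least twice a difference's 0.2 kcal/mol; what is measured is the change of medium, not the error of the continuum model.

This pair: a change of 0.2 kcal/mol in the difference, within the 0.5 kcal/mol that covers eight pairs in ten; the ranking is the same both times: the methoxymethyl member lies lower in the gas phase and in the conductor-like model of acetonitrile.

How often such an estimate holds was counted on some computed cases of the class; for further cases it may hold less often.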